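What could the forecaster see, and what could it not? It had the two reacting structures and the list of bonds that change. Every computed number lay outside its view. The reaction as drawn is `c1c(F)ccc(-c2c(c[nH]n2)/[CH:11]=[N:10]/c2ccc(cc2)F)c1.[CH:5](/C)=[CH:6]\[N:9]1[C@H]([C:8](=O)[OH:1])CCC1>>c1cc(ccc1F)[NH:10][C@@H:11](c1c(-c2ccc(F)cc2)n[nH]c1)[C@H:5](/[CH:6]=[N+:9]1/CCC[C@H]1[C:8]([O-:1])=O)C`. The change drawn is an addition of a proline enamine to an imine. On the left, H1 sits on O1 of the carboxylic acid, and C11 is double-bonded to N10. On the right, C11-C5 is a new bond and the former H1 sits on N10. There N9 is an iminium nitrogen double-bonded to C6, the C6-C5 and N10-C11 double bonds have become single, and O1 belongs to a carboxylate.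

What must be known first? Where H1 sits at the saddle point, and how high that saddle point lies. The forecaster reasoned that the imine would need acid activation. It expected the pyrazole ring to stabilise the imine and slow attack. The forecaster reasoned that charge separation would be costly in the gas phase. It argued that the proton should not outrun the carbon-carbon bond, but that it should move enough to neutralise the negative charge developing on N10. The forecaster expected the proton to sit slightly nearer nitrogen than oxygen, since N10 should become much more basic as C11 rehybridises. For the height, the forecaster reasoned that ordering the cyclic structure would cost energy. Losing the conjugation of the imine with the pyrazole ring and separating charge should add to that cost. It expected the well-matched acid and donor to offset part of this.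

Now the calculation. OrbMol v2 (a neural network potential) supplied geometries and energies. Gas-phase free energy (298 K, 1 atm, low modes treated after Grimme) is meant, counted from the two partners' complex. Also, the Wiberg bond orders stem from GFN2-xTB.

Where does H1 stand at the saddle point? Computed geometry sets N10-H1 at 1.02 Å in the path's last minimum beside N10-H1 measuring 1.04 Å at the saddle. The guess of 1.22 Å for N10-H1 ended up 0.18 Å too long.

What remains of the bond to oxygen? The calculation yields H1-O1 of length 0.98 Å at the path's start against H1-O1 at 1.74 Å at the saddle point. The forecast of 1.28 Å for H1-O1 ended up 0.46 Å too short.

Do the bond orders tell the same about H1? Its two bonds carry a bond order of 0.84 for N10-H1 and a bond order of 0.06 for H1-O1.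

And the new carbon-carbon bond, how far has it come? The optimised structure has a C11-C5 distance of 1.58 Å at the end of the path beside C11-C5 at 2.17 Å in the transition structure, with a bond order of 0.35 for C11-C5. The guess that the proton would not outrun the carbon-carbon bond did not hold. The enamine and imine bonds carry a bond order of 1.38 for C6-C5, a bond order of 1.41 for N9-C6 and a bond order of 1.32 for N10-C11. On the acid group stands a bond order of 1.44 for O1-C8.

That leaves the energy. What does the step cost between its two sides? It carries a 4.5 kcal/mol reaction energy between the path's two minima.

And how high is the saddle point? This step has a barrier of 17.5 kcal/mol. The blind guess of 14.0 kcal/mol for the barrier came out 3.5 kcal/mol too low. One arrangement and conformer of the partners was followed, and a lower one may exist. The potential was trained to match ωB97M-V with def2-TZVPD. To match DFT on similar steps, the energy of the saddle point was lowered by three tenths of a kcal/mol.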